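`CC(=O)c1ccc([C@H:2]2[CH2:8][CH:5]=[N:6]2)cc1`

The reactant is a ring with an aryl group on it. The ring has four atoms. C2 carries a benzene ring with an acetyl group para to it, plus one hydrogen. Its two ring neighbours are N6, which bears nothing beyond its ring bonds, and C8, a plain methylene. C5 sits between C8 and N6, bears one hydrogen and is double-bonded to N6.

The step as drawn is `CC(=O)c1ccc([C@H:2]2[CH2:8][CH:5]=[N:6]2)cc1>>CC(=O)c1ccc(/[CH:2]=[N:6]\[CH:5]=[CH2:8])cc1`. The step drawn here, read from left to right, is a four-electron ring opening of a 1-azetine.

Reading one side against the other, C8-C2 breaks, C8-C5 rises to a double bond, N6-C2 rises to a double bond, and C5-N6 drops to a single bond. C2 keeps its aryl group and its hydrogen, C5 keeps its hydrogen, and C8 keeps its two. N6 stays bonded to C2 and to C5, and it ends up in the middle of an open chain with C8 as the methylene end. The stereocentre at C2 is gone in the open chain. The acetyl group stands unchanged on both sides of the arrow. What the structures leave open is how much energy the step takes and how the path runs; the calculation has to say that.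

For the numbers below, energies are given in electronic energy at B3LYP-D3(BJ)/def2-SVP in the gas phase, unless something else is named, and a barrier is counted from the minimum at the reactant end of the path. For the bonds, by bond order is meant the Wiberg bond order in the IAO basis.

The bond to watch along the path is C8-C2. On the calculated path, 2% into the stretch of the path in which the bonds change, the electronic energy at B3LYP-D3(BJ)/def2-SVP in the gas phase stands at 10.2 kcal/mol above the minimum at the reactant end of the path; C8-C2 is 1.74 Å long (bond order 0.91).

How high does the path climb? For this path the calculation has a barrier in electronic energy above the minimum at the reactant end of the path at B3LYP-D3(BJ)/def2-SVP in the gas phase that comes to 34.1 kcal/mol. Next to it stands a barrier in electronic energy above the minimum at the reactant end of the path at ωB97M-V/def2-TZVP//B3LYP-D3(BJ)/def2-SVP in the gas phase that comes to 38.9 kcal/mol.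

Where along the stretch does that top lie? The transition state comes at 42% of the stretch of the path in which the bonds change. And how does that position read against the bond changes? Judged by how far the bond changes have come, the transition state is central. How many stages does the path have? The path runs in one stage. At what point is the breaking bond C8-C2 midway through its change? C8-C2 is half changed at 44% of the stretch of the path in which the bonds change.

Once more the bond to look at is C8-C2. Then, 75% into the stretch of the path in which the bonds change, the electronic energy at B3LYP-D3(BJ)/def2-SVP in the gas phase stands at 18.7 kcal/mol above the minimum at the reactant end of the path; C8-C2 is 2.45 Å long (bond order 0.16).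

At 75% of that stretch the path is not yet at its end: the energy there lies 25.5 kcal/mol above the minimum at the product end of the path. The calculation gives a reaction energy in electronic energy between the minima at the two ends of the path at B3LYP-D3(BJ)/def2-SVP in the gas phase that comes to -6.8 kcal/mol.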